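Two bonds have to be made here and two broken, and you can read all four off the reaction as drawn: `[BH3-:3][NH3+:1].Fc1ccccc1C[CH:4]=[O:6]>>[BH2:3][NH2:1].Fc1ccccc1C[CH2:4][OH:6]`. H1-O6 and H3-C4 form; H1-N1 and B3-H3 break.

What do you have on the left? One molecule is ammonia borane, `[BH3-:3][NH3+:1]`. B3 and N1 are joined, B3 bears a formal minus, N1 bears a formal plus, and each of them carries three hydrogens. Which hydrogens are the ones to watch? H3 is one of the three on B3, and H1 is one of the three on N1.

The other molecule is an aldehyde, `[O:6]=[CH:4]Cc1ccccc1F`. C4 is the carbonyl carbon, double-bonded to O6, and it carries one hydrogen and a methylene group. That methylene group leads to a six-membered benzene ring, with a fluorine on the carbon next to the one that bears the methylene group. The ring, the fluorine and the methylene group are the same on both sides of the arrow.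

Where does each hydrogen end up? H3 lands on C4 and H1 lands on O6, and C4-O6 drops to a single bond. C4 now carries two hydrogens, the methylene group and O6, and O6 is the oxygen of a hydroxyl group holding the former H1. The aldehyde has become the alcohol `OCCc1ccccc1F`.

And what remains of ammonia borane? B3 and N1 keep two hydrogens each, the formal charges are gone, and you have aminoborane, `[BH2:3][NH2:1]`. B3-N1 is drawn as a single line on both sides. Both hydrogens pass to the one carbonyl group in the same step, with one saddle point between the two ends.

No structure was relaxed in a solvent: each number there rests on single points at the gas-phase geometries and is set against the gas phase; energies are electronic, at B3LYP-D3(BJ)/def2-SVP, the barrier counted from the complex of the two partners; 0.5 kcal/mol or less counts as about the same.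

For this transfer of H3 and H1, the calculation finds a barrier of 10.1 kcal/mol in the gas phase.

With the conductor-like model, acetonitrile raises the barrier by 2.8 kcal/mol; toluene raises it by 1.5 kcal/mol.

With SMD, acetonitrile raises the barrier by 4.3 kcal/mol; toluene raises it by 1.8 kcal/mol.

The two continuum models part most for acetonitrile: SMD gives a barrier 1.5 kcal/mol higher than the conductor-like model.

The charges are IAO charges.

The named atoms are N1 and H1 at the nitrogen end of ammonia borane, B3 and H3 at its boron end, and C4 and O6 of the carbonyl group; H1-O6 and H3-C4 form, H1-N1 and B3-H3 break, and C4-O6 drops to a single bond.

The named atoms bear 0.12 e less charge, whatever its sign, at the transition state than at the reactant end of the path.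

Of every 100 steps computed alike whose named atoms bear over 0.10 e less charge, signs aside, at the transition state, acetonitrile in the conductor-like model lowers the barrier in 31, leaves it about the same in 36 and raises it in 33: this step is one of the 33 with the higher barrier; in SMD acetonitrile raises this step's barrier.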